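Let us put the step on the board: `C/[N:1]=[CH:6]/[CH-:7][N+:2]#[C:3]C1CCC1>>C[n:1]1[cH:6][cH:7][n:2][c:3]1C1CCC1`. We start at the left end of the chain. N1 carries the methyl group and is joined to C6 by a double bond. C7, next to C6, bears the formal negative charge, and N2 bears the formal positive charge. C3, at the other end of the chain, carries the cyclobutyl group. As drawn, from left to right, this step is a ring closure of a C-imidoyl nitrile ylide to an imidazole. The new bond is C3-N1, and it closes a ring through C6, C7 and N2. C6-N1 drops to a single bond, C3-N2 drops from a triple to a double bond, and C7-C6 gains double-bond character. The new ring in the product has five atoms, and the formal charges are gone.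

How high is the saddle point between these two ends? And which number do we mean when we say "the barrier", given that one saddle point can carry several? Before any number goes on the board, we fix one convention: unless the sentence names something else, read every energy as electronic energy at ωB97M-V/def2-TZVP on geometries from B3LYP-D3(BJ)/def2-SVP in the gas phase and every barrier as measured from the reactant at its lowest located minimum. On that footing, the calculation gives a barrier of 1.0 kcal/mol above the reactant at its lowest located minimum, in electronic energy at ωB97M-V/def2-TZVP//B3LYP-D3(BJ)/def2-SVP in the gas phase.

Now we walk through the kinds of energy, one at a time. With zero-point energy included, we write a barrier of 0.6 kcal/mol above the reactant at its lowest located minimum, in electronic energy with zero-point energy at ωB97M-V/def2-TZVP//B3LYP-D3(BJ)/def2-SVP in the gas phase. The enthalpy of activation is the difference in enthalpy between the transition state and the reactant, the heat taken up at constant pressure in reaching the saddle point. For this kind of energy we have a barrier of 0.1 kcal/mol above the reactant at its lowest located minimum, in enthalpy at ωB97M-V/def2-TZVP//B3LYP-D3(BJ)/def2-SVP in the gas phase. At the geometry level, the barrier, counted from the reactant at its lowest located minimum, moves by 0.9 kcal/mol when enthalpy takes the place of electronic energy at B3LYP-D3(BJ)/def2-SVP in the gas phase: the two values count as about the same. Next on the board, the harmonic treatment yields a barrier of 1.4 kcal/mol above the reactant at its lowest located minimum, in free energy (harmonic, 1 atm) at ωB97M-V/def2-TZVP//B3LYP-D3(BJ)/def2-SVP in the gas phase. With the low modes after Grimme, we note a barrier of 1.2 kcal/mol above the reactant at its lowest located minimum, in free energy (low modes after Grimme, 1 atm) at ωB97M-V/def2-TZVP//B3LYP-D3(BJ)/def2-SVP in the gas phase. Now we change the standard state. The harmonic treatment then yields a barrier of 1.4 kcal/mol above the reactant at its lowest located minimum, in free energy (harmonic, 1 M) at ωB97M-V/def2-TZVP//B3LYP-D3(BJ)/def2-SVP in the gas phase. The Grimme treatment yields a barrier of 1.2 kcal/mol above the reactant at its lowest located minimum, in free energy (low modes after Grimme, 1 M) at ωB97M-V/def2-TZVP//B3LYP-D3(BJ)/def2-SVP in the gas phase.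

From where do we count? The drawing has one reacting molecule. The minimum at the reactant end of the path offers a starting point of its own, and from there we write a barrier of 1.0 kcal/mol above the minimum at the reactant end of the path, in electronic energy at ωB97M-V/def2-TZVP//B3LYP-D3(BJ)/def2-SVP in the gas phase.

Where does the step lead? It leads to the imidazole `Cn1ccnc1C1CCC1`. The step has a -63.3 kcal/mol reaction energy between the minima at the two ends of the path, in electronic energy at ωB97M-V/def2-TZVP//B3LYP-D3(BJ)/def2-SVP in the gas phase. The path also has a -55.6 kcal/mol reaction energy between the minima at the two ends of the path, in electronic energy at B3LYP-D3(BJ)/def2-SVP in the gas phase.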